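On seeing `[NH2+:8]=[C-:4][CH2:3]C=O` the forecaster thought of a carbene: it pictured C4 as a carbene centre propped up by the lone pair of the neighbouring nitrogen N8. As drawn, C4 bears a formal negative charge and N8 a formal positive one, C3 is a saturated carbon next to the formyl group, and H3 sits on C3. In the product `[NH2:8]/[CH:4]=[CH:3]/C=O` the same hydrogen sits on C4. Between the two pictures C3-H3 breaks and C4-H3 forms, while C4-C3 rises to a double bond and N8-C4 drops to a single bond. H3, C3 and C4 make up a ring of three atoms at the saddle point. The whole step reads `O=C[CH2:3][C-:4]=[NH2+:8]>>O=C/[CH:3]=[CH:4]/[NH2:8]`.

The forecaster reasoned that a hydrogen shift to a carbene centre should be easy in itself, since the hydrogen would slide sideways into an empty orbital on the neighbouring carbon. It reasoned that two things would push the barrier up: the amino group would partly fill that orbital, and the new double bond would have to form against that donation. In the forecaster's view the formyl group on C3 would polarise the bond to the moving hydrogen, and the conjugation of the product should pull the barrier down again somewhat. The forecaster concluded from this balance what height the barrier should have. The forecaster also expected the product to be much the more stable side. The forecaster inferred that the transition state would therefore come early. The old bond to hydrogen should then be only moderately stretched, and the new one should still be long.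

Now the geometry of the saddle point. The calculation gives 1.33 Å for C3-H3 and 1.28 Å for C4-H3 at the transition state. To judge the bonds by something other than length a second yardstick is needed: the bond orders are of Wiberg's kind, in the IAO basis and the charges are IAO charges, at B3LYP-D3(BJ)/def2-SVP on the data set's geometries. By that yardstick the calculation gives a C3-H3 bond order of 0.39 at the transition state and a C4-H3 bond order of 0.48. On how far each has come: C3-H3 has made 57% of its change in bond order, and C4-H3 has made 51% of its change in bond order. For the pair, the two forming and breaking bonds have made 54% of their change in bond order on average. The two heavy-atom bonds beside the moving hydrogen show an N8-C4 bond order of 1.41 and a C4-C3 bond order of 1.32. The charges come out as 0.26 e on H3, -0.22 e on C3 and -0.20 e on C4.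

What does the shift cost? A word on the convention: barriers are counted from the reactant as the data set optimised it on its own; unless something else is named they are given in electronic energy, in the gas phase, at B3LYP-D3/TZVP. The energies are the RGD1 data set's own, at B3LYP-D3/TZVP; the set assigned the saddle point to this reaction with a trained classifier and reports no path followed from it at a DFT level; bond orders and charges are ours, at B3LYP-D3(BJ)/def2-SVP on the data set's geometries. The data set lists this step in the opposite direction: the side told here as the reactant is the one that it lists as the product, and the barrier told here is counted from the data set's own energies of the saddle point and of that side. For the hydrogen shift the calculation gives a barrier of 62.9 kcal/mol in electronic energy at B3LYP-D3/TZVP in the gas phase (above the reactant as the data set optimised it on its own). Between the two sides it gives a -42.6 kcal/mol reaction energy in electronic energy at B3LYP-D3/TZVP in the gas phase (between the molecules of the two sides, each as the data set optimised it on its own). For the way back it gives a reverse barrier of 105.5 kcal/mol in electronic energy at B3LYP-D3/TZVP in the gas phase (above the product as the data set optimised it on its own).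

That leaves the four items to be checked one by one. On the height of the barrier: the blind forecast of 24.0 kcal/mol for the barrier in electronic energy at B3LYP-D3/TZVP in the gas phase (above the reactant as the data set optimised it on its own) came out 38.9 kcal/mol too low. On the look of the saddle point: the blind forecast that the transition state would be early does not hold: the transition state is central. On the breaking bond: the blind forecast of 1.25 Å for C3-H3 at the transition state came out 0.08 Å too short, which counts as a hit. On the forming bond: the forecast of 1.40 Å for C4-H3 came out 0.12 Å too long, which counts as a hit.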